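Question: for the loss of carbon dioxide from `C=[C:2]=[C:7]=[C:4](N)[C:6](=O)[OH:1]`, how does the computed barrier differ among the levels applied to one set of optimised geometries?

The atoms among which the bonds change are O1, H1, C2, C7, C4 and C6, and at the saddle point these reacting atoms form a ring of six. The labelled reactant is `C=[C:2]=[C:7]=[C:4](N)[C:6](=O)[OH:1]`. The acid group hangs on C4 through C6, and its hydroxyl oxygen O1 carries H1. C4 also bears the amino group and is linked by a double bond to C7, which in turn is linked by a double bond to C2. In the step, O1-H1 breaks and C2-H1 forms. C6-C4 breaks, which sets C6 free with its two oxygen atoms. C6-O1 rises to a double bond, C4-C7 rises to a triple bond, and C2-C7 drops to a single bond. The products are `O=C=O` and `C=CC#CN`, the latter with labels `C=[CH:2][C:7]#[C:4]N`. The whole step reads `C=[C:2]=[C:7]=[C:4](N)[C:6](=O)[OH:1]>>O=[C:6]=[O:1].C=[CH:2][C:7]#[C:4]N`.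

The saddle point and the minima on both sides of it were optimised at B3LYP-D3(BJ)/def2-SVP; each other level is a single point on those geometries. Which energies are meant? Throughout this answer, unless something else is named, an energy here is an electronic energy at B3LYP-D3(BJ)/def2-SVP in the gas phase, and a barrier is counted from the minimum at the reactant end of the path.

What does a change of level do to the barrier of this step, which way and by how much? The dispersion term comes before the others: at B3LYP-D3(BJ)/def2-SVP, in electronic energy, the D3(BJ) dispersion term moves the barrier, counted from the minimum at the reactant end of the path, by 0.6 kcal/mol, which counts as about the same. Next is the change to another level with another basis set: set against B3LYP-D3(BJ)/def2-SVP, M06-2X/def2-TZVP//B3LYP-D3(BJ)/def2-SVP raises the barrier, counted from the minimum at the reactant end of the path, by 5.0 kcal/mol, both in electronic energy in the gas phase. For the remaining level, set against B3LYP-D3(BJ)/def2-SVP, ωB97M-V/def2-TZVP//B3LYP-D3(BJ)/def2-SVP raises the barrier, counted from the minimum at the reactant end of the path, by 3.4 kcal/mol, both in electronic energy in the gas phase.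

How high, then, is the barrier at each level? Taken in the same order, on the geometries optimised at B3LYP-D3(BJ)/def2-SVP, the saddle point's and those of the minima on both sides, the barrier in electronic energy above the minimum at the reactant end of the path in the gas phase comes to 36.2 kcal/mol at B3LYP-D3(BJ)/def2-SVP, 36.9 kcal/mol at B3LYP/def2-SVP, 41.3 kcal/mol at M06-2X/def2-TZVP and 39.6 kcal/mol at ωB97M-V/def2-TZVP.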